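`C[B:8](c1cccc(C#N)c1)[CH2:7][C:5]#[N:3]`

I start with what is drawn. Boron B8 carries a methyl group, a meta-cyanophenyl group and the methylene carbon C7. C7 is joined to the nitrile carbon C5, and C5 is triple-bonded to N3. Here is the step: `C[B:8](c1cccc(C#N)c1)[CH2:7][C:5]#[N:3]>>C[B:8](c1cccc(C#N)c1)[N:3]=[C:5]=[CH2:7]`.

The step drawn here, read from left to right, is a 1,3 shift of boron from carbon to nitrogen in alpha-boryl nitriles.

I read off the changes. B8-C7 breaks and B8-N3 forms. C7-C5 rises to a double bond. The triple bond C5-N3 is drawn double in the product. The methyl group and the aryl group stay on boron.

Now the forecaster's reasoning, before any energy. The forecaster pictured a ring of B8, C7, C5 and N3 at the saddle point. It reasoned that the empty p orbital on boron would let the boron slide along the cyanomethyl fragment. It reasoned that the linear nitrile would have to bend before the new bond could settle. The forecaster reasoned that the new boron-nitrogen bond would be stronger than the boron-carbon bond it replaces. It argued that the cumulated product would be less stable than the nitrile. The forecaster concluded that these effects would nearly cancel. It expected the step to run mildly uphill.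

Now I need energies. Unless something else is named, an energy here is an electronic energy at ωB97M-V/def2-TZVP on geometries from B3LYP-D3(BJ)/def2-SVP in the gas phase and a barrier is counted from the reactant at its lowest located minimum.

I take the bare electronic energy first, and I have a 26.0 kcal/mol barrier at ωB97M-V/def2-TZVP//B3LYP-D3(BJ)/def2-SVP in the gas phase, in electronic energy, above the reactant at its lowest located minimum.

The blind forecast of 27.0 kcal/mol for the barrier in electronic energy above the reactant at its lowest located minimum at ωB97M-V/def2-TZVP//B3LYP-D3(BJ)/def2-SVP in the gas phase proved 1.0 kcal/mol too high, which counts as a hit.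

I move to the next kind of energy. Zero-point energy gives a 25.3 kcal/mol barrier at ωB97M-V/def2-TZVP//B3LYP-D3(BJ)/def2-SVP in the gas phase, in electronic energy with zero-point energy, above the reactant at its lowest located minimum.

Enthalpy gives a 24.7 kcal/mol barrier at ωB97M-V/def2-TZVP//B3LYP-D3(BJ)/def2-SVP in the gas phase, in enthalpy, above the reactant at its lowest located minimum.

Harmonic free energy gives a 26.7 kcal/mol barrier at ωB97M-V/def2-TZVP//B3LYP-D3(BJ)/def2-SVP in the gas phase, in free energy (harmonic, 1 atm), above the reactant at its lowest located minimum.

Now the soft vibrations. The treatment of low modes after Grimme places each vibration's entropy between that of a harmonic oscillator and that of a free rotor, closer to the rotor the softer the vibration, while zero-point energy and enthalpy stay harmonic. That treatment gives a 26.2 kcal/mol barrier at ωB97M-V/def2-TZVP//B3LYP-D3(BJ)/def2-SVP in the gas phase, in free energy (low modes after Grimme, 1 atm), above the reactant at its lowest located minimum.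

The standard state is next. I write down a 26.7 kcal/mol barrier at ωB97M-V/def2-TZVP//B3LYP-D3(BJ)/def2-SVP in the gas phase, in free energy (harmonic, 1 M), above the reactant at its lowest located minimum.

Its partner with the soft vibrations treated is a 26.2 kcal/mol barrier at ωB97M-V/def2-TZVP//B3LYP-D3(BJ)/def2-SVP in the gas phase, in free energy (low modes after Grimme, 1 M), above the reactant at its lowest located minimum.

I keep the structures and change the level. Keeping the structures of the saddle point and of the minima on both sides as B3LYP-D3(BJ)/def2-SVP gave them, the barrier in electronic energy above the reactant at its lowest located minimum in the gas phase is 26.4 kcal/mol at B3LYP-D3(BJ)/def2-SVP, 24.5 kcal/mol at M06-2X/def2-TZVP, 23.0 kcal/mol at PBE0-D3(BJ)/def2-SVP, 23.9 kcal/mol at PBE0-D3(BJ)/def2-TZVP and 26.0 kcal/mol at ωB97M-V/def2-TZVP.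

I go through the shifts one at a time. From B3LYP-D3(BJ)/def2-SVP to M06-2X/def2-TZVP//B3LYP-D3(BJ)/def2-SVP the barrier, counted from the reactant at its lowest located minimum, falls by 1.9 kcal/mol; both barriers are in electronic energy in the gas phase.

Next, from B3LYP-D3(BJ)/def2-SVP to PBE0-D3(BJ)/def2-SVP//B3LYP-D3(BJ)/def2-SVP the barrier, counted from the reactant at its lowest located minimum, falls by 3.4 kcal/mol; both barriers are in electronic energy in the gas phase.

With the basis enlarged, from B3LYP-D3(BJ)/def2-SVP to PBE0-D3(BJ)/def2-TZVP//B3LYP-D3(BJ)/def2-SVP the barrier, counted from the reactant at its lowest located minimum, falls by 2.5 kcal/mol; both barriers are in electronic energy in the gas phase.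

Where does the step lead?

The path ends with a -1.4 kcal/mol reaction energy at ωB97M-V/def2-TZVP//B3LYP-D3(BJ)/def2-SVP in the gas phase, in electronic energy, between the minima at the two ends of the path.

I also note a -1.0 kcal/mol reaction energy at ωB97M-V/def2-TZVP//B3LYP-D3(BJ)/def2-SVP in the gas phase, in electronic energy, between the reactant and the product, each at its lowest located minimum.

The geometry's own level gives a -8.4 kcal/mol reaction energy at B3LYP-D3(BJ)/def2-SVP in the gas phase, in electronic energy, between the minima at the two ends of the path.

The blind forecast of 4.0 kcal/mol for the reaction energy in electronic energy between the reactant and the product, each at its lowest located minimum at ωB97M-V/def2-TZVP//B3LYP-D3(BJ)/def2-SVP in the gas phase proved 5.0 kcal/mol too high.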